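Let us begin with what the forecaster could see, and what not. It saw the two structures, the bonds that change, the level and the medium, and it saw no number from the calculation. You start from the same place. Here is the step as drawn: `CC[C:7](C(=O)OC)=[N+:4]=[N-:5].CO[C:8]#[CH:1]>>CC[C@@:7]1(C(=O)OC)[N:4]=[N:5][C:8](OC)=[CH:1]1`. The step drawn here, read from left to right, is a 1,3-dipolar cycloaddition of a diazo compound to an alkyne. Partner A is `CC[C:7](=[N+:4]=[N-:5])C(=O)OC`, which bears N4, N5 and C7, and partner B is `[CH:1]#[C:8]OC`, which bears C1 and C8.

What can you read off the drawing? C7 carries an ethyl group and an ester group, and C8 carries a methoxy group. C1 is the terminal alkyne carbon, with its hydrogen. C7-C1 forms and N5-C8 forms, and a five-membered ring of C7, N4, N5, C8 and C1 closes. In the drawn product, C7-N4 drops to a single bond and C1-C8 drops to a double bond.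

What would the forecaster make of this? It reasoned that the ester group would make the diazo unit a poorer donor at carbon. It expected the methoxy group to give C1 the largest share of the frontier density. The forecaster concluded that C7 should engage C1 most strongly and that N5 and C8 should trail. It expected a forming C7-C1 distance clearly tighter than the forming N5-C8 distance. The forecaster thought the ester should raise the barrier and the methoxy group should lower it. It expected an ordinary barrier for this pair, with the cost of bringing two molecules together added on the free-energy scale. The transition state should be central, neither reactant-like nor product-like.

Now to the calculation. What follows is free energy (low modes after Grimme, 1 atm) at ωB97M-V/def2-TZVP on geometries from B3LYP-D3(BJ)/def2-SVP in the gas phase, with each barrier counted from the separated molecules, wherever nothing else is named. Is there a saddle point joining the two sides? The optimised structure has a single imaginary frequency of 467i cm-1, and along the path the bonds change in one stage.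

How high is the pass? Keeping the structures of the saddle point and of the minima on both sides as B3LYP-D3(BJ)/def2-SVP gave them, the barrier in free energy (low modes after Grimme, 1 atm) above the separated molecules in the gas phase is 27.8 kcal/mol at B3LYP-D3(BJ)/def2-SVP, 30.6 kcal/mol at M06-2X/6-31G(d), 34.2 kcal/mol at M06-2X/def2-TZVP, 34.7 kcal/mol at ωB97X-D/def2-TZVP and 32.0 kcal/mol at ωB97M-V/def2-TZVP. The blind forecast of 22.0 kcal/mol for the barrier in free energy (low modes after Grimme, 1 atm) above the separated molecules at ωB97M-V/def2-TZVP//B3LYP-D3(BJ)/def2-SVP in the gas phase proved 10.0 kcal/mol too low. And the far side of the pass? The full step carries a reaction energy of -39.7 kcal/mol at ωB97M-V/def2-TZVP//B3LYP-D3(BJ)/def2-SVP in the gas phase, in free energy (low modes after Grimme, 1 atm), between the separate, relaxed molecules of the two sides.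

What does the climb ask of the two partners? The calculation offers an electronic distortion energy of partner A of 17.6 kcal/mol at B3LYP-D3(BJ)/def2-SVP in the gas phase and an electronic distortion energy of partner B of 12.4 kcal/mol at B3LYP-D3(BJ)/def2-SVP in the gas phase, facing an electronic interaction energy of -16.0 kcal/mol between the two distorted partners at the transition state at B3LYP-D3(BJ)/def2-SVP in the gas phase. The frontier orbitals come next. The gap from the HOMO of partner A to the LUMO of partner B at B3LYP-D3(BJ)/def2-SVP, 7.7 eV, is larger than the gap from the HOMO of partner B to the LUMO of partner A at B3LYP-D3(BJ)/def2-SVP, 4.8 eV.

What about the carbon-carbon bond that closes the ring? The calculation has C7-C1 at 1.50 Å at the product end of the path and C7-C1 at 2.23 Å at the transition state. The forecast of 2.22 Å for C7-C1 proved 0.01 Å too short, which counts as a hit. For the nitrogen-carbon bond, the optimised structures give N5-C8 at 1.43 Å at the product end of the path and N5-C8 at 2.37 Å at the transition state. The forecast of 2.60 Å for N5-C8 proved 0.23 Å too long.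

One question remains, the look of the transition state. The charges are IAO charges and the bond orders are of Wiberg's kind, in the IAO basis, at B3LYP-D3(BJ)/def2-SVP. Here you find a bond order of 0.29 for C7-C1 at the transition state and a bond order of 0.24 for N5-C8. C7-C1 has covered 29% of the way to its product bond order, and N5-C8 has covered 22% of the way to its product bond order. The two forming bonds have made 25% of their change in bond order on average. The blind forecast that the transition state would be central does not hold: the transition state is early.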